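The reactant end of the path holds the two molecules on the left of this scheme, each with its bonds as drawn: `C/[N:7]=[N+:2](\C)[N-:8]C1CC1.C[CH:5]=[CH2:3]>>C[N:7]1[N:2](C)[N:8](C2CC2)[C@H:5](C)[CH2:3]1`. As drawn, from left to right, this step is a 1,3-dipolar cycloaddition of an azimine to an alkene.

The dipole is a chain of three nitrogen atoms, N7, N2 and N8. N7 carries a methyl group and is joined to N2 by a double bond. N2, the middle atom, carries a second methyl group and the formal positive charge. N8 carries a cyclopropyl group and the formal negative charge, and a single bond joins it to N2. The alkene has a methylene end, C3, and a methyl-bearing end, C5.

The drawn product shows what has to happen to these atoms. N7-C3 forms at one end of the chain and N8-C5 forms at the other, so the three nitrogen atoms and the two alkene carbons close a ring of five atoms. N7-N2 drops to a single bond, and C3-C5 drops to a single bond. The methyl group of the alkene stays on C5, which is joined to N8 in the ring, and the cyclopropyl group stays on N8. The transition state in the calculation is exo.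

Unless something else is named, barriers are counted from the complex of the two partners and given in electronic energy, in the gas phase, at B3LYP-D3(BJ)/def2-SVP. The bond orders are of Wiberg's kind, in the IAO basis and the charges are IAO charges.

The atoms to look at along the path are N7 with C3 and N8 with C5. 23% of the way along the stretch of the path in which the bonds change, the electronic energy at B3LYP-D3(BJ)/def2-SVP in the gas phase lies 8.7 kcal/mol above the complex of the two partners; N7-C3 measures 2.46 Å (bond order 0.12), N8-C5 measures 2.47 Å (0.11).

Where does the transition state lie? The transition state is reached at 52% of the stretch of the path in which the bonds change. What separates N7 from C3 and N8 from C5 at that point? 52% of the way along the stretch of the path in which the bonds change, the electronic energy at B3LYP-D3(BJ)/def2-SVP in the gas phase lies 13.3 kcal/mol above the complex of the two partners; N7-C3 measures 2.11 Å (bond order 0.39), N8-C5 measures 2.16 Å (0.36). How high is the barrier at the transition state? The calculation gives a 13.3 kcal/mol barrier at B3LYP-D3(BJ)/def2-SVP in the gas phase, in electronic energy, above the complex of the two partners, and beside it stands a 16.5 kcal/mol barrier at ωB97M-V/def2-TZVP//B3LYP-D3(BJ)/def2-SVP in the gas phase, in electronic energy, above the complex of the two partners. Is the transition state early or late? Early or late is judged here by the bond orders: on average the two forming bonds have come 38% of their way at the transition state (early under 40%, late over 60%), which makes it early; the place on the way, in per cent of the stretch, is a second measure. Along the path the bonds change in one stage.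

Again the bonds to read are N7-C3 and N8-C5. 96% of the way along the stretch of the path in which the bonds change, the electronic energy at B3LYP-D3(BJ)/def2-SVP in the gas phase lies 17.8 kcal/mol below the complex of the two partners; N7-C3 measures 1.56 Å (bond order 0.94), N8-C5 measures 1.66 Å (0.88). At 96% of that stretch the path is not yet at its end: the energy there lies 11.4 kcal/mol above the minimum at the product end of the path. The step as a whole comes out with a -29.2 kcal/mol reaction energy at B3LYP-D3(BJ)/def2-SVP in the gas phase, in electronic energy, between the minima at the two ends of the path.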